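Student: What happens to the atoms when this sulfenic acid meets this alkyne?

Tutor: Let us start at the reactant end of the path, with the two molecules as they are drawn, and write the step out in full: `C[C:7]#[CH:4].CC(C)C[S:6][OH:1]>>CC(C)C[S@:6](/[CH:4]=[CH:7]/C)=[O:1]`. On the left stands the alkyne, a chain of three carbons. Its terminal carbon C4 carries one hydrogen and is joined by the triple bond to C7, and C7 carries the methyl group. The other molecule is the sulfenic acid: S6 carries the branched four-carbon chain and O1, and O1 carries H1. On the right, S6 is bonded to C4, the former H1 is bonded to C7, and O1 remains on S6. The step drawn here, read from left to right, is a syn addition of a sulfenic acid to an alkyne over five centres, giving the vinyl sulfoxide.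

Three bonds on the drawing change. C7-H1 forms. C4-S6 forms. O1-H1 breaks. H1 is the one atom that stands in two of them, so H1 has to leave O1 and arrive at C7, and S6 has to reach C4. Those are the atoms to watch along the path. What we want from the calculation is where the barrier stands, how high it is, and how these three bonds go relative to one another.

As a convention, energies are given in electronic energy at B3LYP-D3(BJ)/def2-SVP in the gas phase and a barrier is counted from the complex of the two partners, unless something else is named. Throughout this answer, bond orders are Wiberg bond orders in the IAO basis.

Take C7-H1, C4-S6 and O1-H1 on the path: once 24% of the stretch of the path in which the bonds change lies behind, the electronic energy at B3LYP-D3(BJ)/def2-SVP in the gas phase has come to 14.8 kcal/mol above the complex of the two partners; C7-H1 measures 1.79 Å (bond order 0.12), C4-S6 measures 2.54 Å (0.18), O1-H1 measures 1.01 Å (0.74).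

Where does the transition state lie? The transition state is reached at 45% of the stretch of the path in which the bonds change. How high does it stand? In the calculation the climb comes out as a barrier of 19.8 kcal/mol in electronic energy above the complex of the two partners at B3LYP-D3(BJ)/def2-SVP in the gas phase. Beside it stands a barrier of 23.2 kcal/mol in electronic energy above the complex of the two partners at ωB97M-V/def2-TZVP//B3LYP-D3(BJ)/def2-SVP in the gas phase. How far have the bond changes come at the transition state? Judged by how far the bond changes have come at the transition state, 40% on average (under 40% early, over 60% late), the transition state is central; the per cent of the stretch says where it lies on the way, which is another measure.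

Along the path the bonds change in one stage. Do O1-H1 and C7-H1, the two bonds that share H1, change together or one after the other? Along the path O1-H1 and C7-H1 change together. Which of the two has come further at the transition state? At the transition state, O1-H1 and C7-H1 are about equally far along. And where along the stretch is the third bond, C4-S6, half changed? C4-S6 is half changed at 46% of the stretch of the path in which the bonds change.

Beyond the transition state, take H1 and S6 again: once 76% of the stretch of the path in which the bonds change lies behind, the electronic energy at B3LYP-D3(BJ)/def2-SVP in the gas phase has come to 1.0 kcal/mol above the complex of the two partners; C7-H1 measures 1.11 Å (bond order 0.82), C4-S6 measures 2.07 Å (0.74), O1-H1 measures 1.72 Å (0.10).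

At 76% of that stretch the path is not yet at its end: the energy there lies 17.4 kcal/mol above the minimum at the product end of the path. For the whole step the calculation gives a reaction energy that comes to -16.4 kcal/mol in electronic energy between the minima at the two ends of the path at B3LYP-D3(BJ)/def2-SVP in the gas phase. Oxidised sulfur needs a larger basis than def2-SVP. On the same geometries the more reliable ωB97M-V/def2-TZVP gives this step a reaction energy of -23.5 kcal/mol.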